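In what sequence do the bonds of `C[C:2](C)=[S+:5][O-:8].c1coc([C:7]2=[CH:4]CCC2)n1>>C[C:2]1(C)[S:5][O:8][C@:7]2(c3ncco3)CCC[C@H:4]12` change, and where along the path does the transition state stand?

Five atoms form the ring in which the bonds change: C2, S5, O8, C7 and C4.

The step drawn here, read from left to right, is a 1,3-dipolar cycloaddition of a sulfine (a thiocarbonyl oxide) to an alkene.

C2 belongs to the left-hand partner `C[C:2](C)=[S+:5][O-:8]`: it carries two methyl groups and is doubly bonded to S5, which bears a formal positive charge and is singly bonded to O8, which bears a formal negative charge. The right-hand partner `[CH:4]1=[C:7](c2ncco2)CCC1` is a cyclopentene ring with the double bond C4-C7; C7 carries the oxazole ring, and C4 carries one hydrogen. The product `C[C:2]1(C)[S:5][O:8][C@:7]2(c3ncco3)CCC[C@H:4]12` has C2 joined to S5, S5 to O8, O8 to C7, C7 to C4 and C4 back to C2, and S5 and O8 carry no formal charge there. Two bonds form as drawn: C2-C4 and O8-C7. C2-S5 drops to a single bond, and C4-C7 drops to a single bond. S5-O8 is drawn as a single bond on both sides.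

Now to the path itself. What follows is electronic energy at B3LYP-D3(BJ)/def2-SVP in the gas phase wherever nothing else is named, with each barrier counted from the complex of the two partners. Bond orders are Wiberg bond orders in the IAO basis.

The atoms to look at are C2 with C4 and O8 with C7. 2% into the stretch of the path in which the bonds change, the electronic energy at B3LYP-D3(BJ)/def2-SVP in the gas phase stands at 9.4 kcal/mol above the complex of the two partners; C2-C4 is 2.64 Å long (bond order 0.08), O8-C7 is 2.78 Å long (0.04).

Where does the transition state lie? The transition state lies at 33% of the stretch of the path in which the bonds change.

How high does it stand? The calculation gives a barrier of 18.0 kcal/mol in electronic energy above the complex of the two partners at B3LYP-D3(BJ)/def2-SVP in the gas phase. Beside it stands a barrier of 27.1 kcal/mol in electronic energy above the complex of the two partners at ωB97M-V/def2-TZVP//B3LYP-D3(BJ)/def2-SVP in the gas phase.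

How far have the two forming bonds come there? The two forming bonds have made 34% of their change in bond order at the transition state, on average: by that measure (under 40% early, over 60% late) it is early; where it lies on the way, in per cent of the stretch, is another measure.

Which of them has come further? At the transition state, O8-C7 is less advanced than C2-C4.

Do C2-C4 and O8-C7 change together or one after the other? Along the path C2-C4 changes before O8-C7.

Where does each of them reach half of its change? C2-C4 reaches half of its change at 34% of the stretch of the path in which the bonds change, and O8-C7 reaches half of its change at 72% of that stretch.

Along the path the bonds change in one stage.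

The atoms to look at again are C2 with C4 and O8 with C7. 99% into the stretch of the path in which the bonds change, the electronic energy at B3LYP-D3(BJ)/def2-SVP in the gas phase stands at 14.1 kcal/mol below the complex of the two partners; C2-C4 is 1.57 Å long (bond order 0.96), O8-C7 is 1.57 Å long (0.84).

At 99% of that stretch the path is not yet at its end: the energy there lies 11.0 kcal/mol above the minimum at the product end of the path. The calculation assigns the step a reaction energy in electronic energy between the minima at the two ends of the path at B3LYP-D3(BJ)/def2-SVP in the gas phase that comes to -25.1 kcal/mol.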